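Which bonds have to be made and broken in `Cl[C:1]#[N+:3][O-:4].CC(=O)/[CH:9]=[CH:6]/N(C)C>>CC(=O)[C@@H:9]1[O:4][N:3]=[C:1](Cl)[C@H:6]1N(C)C`, and how far does the barrier of this step depend on the kind of calculation?

Two bonds have to be made, C1-C6 and O4-C9, and what gives way is bond order: C1-N3 goes from triple to double, and C6-C9 drops to a single bond. As drawn, from left to right, this step is a 1,3-dipolar cycloaddition of a nitrile oxide to an alkene.

Take the left-hand molecule, `Cl[C:1]#[N+:3][O-:4]`. It is a short chain of four heavy atoms: chlorine on C1, C1 triple-bonded to N3, and N3 bonded to O4. N3 carries the formal positive charge and O4 the formal negative one. The two ends that react are C1 and O4, with N3 between them.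

The partner, `CC(=O)/[CH:9]=[CH:6]/N(C)C`, is an alkene with one hydrogen on each of its two carbons. C6 bears a dimethylamino group, C9 bears an acetyl group, and the two groups are drawn trans across C6-C9. The carbonyl of the acetyl group and the amine nitrogen take no part in the bond changes.

The labels fix the pairing. C1, the carbon bearing chlorine, meets C6, the carbon bearing nitrogen, and O4 meets C9, the carbon bearing the acetyl group. At the saddle point the reacting atoms C1, N3, O4, C9 and C6 form a ring of five atoms, and the carbonyl of the acetyl group is s-cis to the reacting C6-C9 double bond.

The product, `CC(=O)[C@@H:9]1[O:4][N:3]=[C:1](Cl)[C@H:6]1N(C)C`, has a new five-membered ring, closed by C1-C6 and O4-C9. In it C1 bears chlorine and a double bond to N3, C6 bears the dimethylamino group and C1, and C9 bears the acetyl group and O4.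

The geometries come from B3LYP-D3(BJ)/def2-SVP; the barriers, electronic energies in the gas phase, count from the separated molecules. From B3LYP-D3(BJ)/def2-SVP to B3LYP-D3(BJ)/def2-TZVP this step's barrier goes from 7.2 kcal/mol to 10.2 kcal/mol: by +3.0 kcal/mol. Its class, 1,453 steps computed alike, has a median of +2.9 kcal/mol for that change, with eight of ten from +2.1 kcal/mol to +4.0 kcal/mol: this step lies inside that span. Add the class's median to a barrier at B3LYP-D3(BJ)/def2-SVP: in eight of ten or more of these steps the sum lay within 1.1 kcal/mol of the barrier at B3LYP-D3(BJ)/def2-TZVP; on a next step of the class allow for as much. On this step itself 7.2 kcal/mol with the median added gives 10.1 kcal/mol, 0.1 kcal/mol from the 10.2 kcal/mol at B3LYP-D3(BJ)/def2-TZVP: within that allowance.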